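`CC(=O)[CH:4]=[N+:8]=[N-:6].CC/[CH:1]=[N:9]/C`

Start with the two partners as drawn. In the first, C4 carries one hydrogen and an acetyl group, so a carbonyl group stands right next to a reacting carbon. C4 is joined to N8, which bears the formal plus charge, and N8 is joined to the end atom N6, which bears the formal minus charge. In the second partner, C1 carries one hydrogen and an ethyl group, and its double-bond partner N9 carries a methyl group.

Written out, the reaction is `CC(=O)[CH:4]=[N+:8]=[N-:6].CC/[CH:1]=[N:9]/C>>CC[C@H:1]1[C@H:4](C(C)=O)[N:8]=[N:6][N:9]1C`.

The step drawn here, read from left to right, is a 1,3-dipolar cycloaddition of a diazo compound to an imine.

Two bonds form, C4-C1 and N6-N9, and a ring of five atoms closes. In the same step C4-N8 drops to a single bond and C1-N9 drops to a single bond. The acetyl and ethyl groups end up on neighbouring ring carbons, with the methyl group on the ring nitrogen N9.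

What does it cost to get there, and which number do I write in my notebook? How high is the barrier in bare electronic energy? Where does it stand once zero-point energy, enthalpy and free energy come in? How far does the handling of low modes or the standard state move it? The saddle point stays the same in everything below, and only the bookkeeping changes.

Energies are given in electronic energy at ωB97M-V/def2-TZVP//B3LYP-D3(BJ)/def2-SVP in the gas phase and a barrier is counted from the separated molecules, unless something else is named. On that footing the step has a 23.8 kcal/mol barrier in electronic energy above the separated molecules at ωB97M-V/def2-TZVP//B3LYP-D3(BJ)/def2-SVP in the gas phase. With the zero-point energy counted in, the calculation shows a 25.2 kcal/mol barrier in electronic energy with zero-point energy above the separated molecules at ωB97M-V/def2-TZVP//B3LYP-D3(BJ)/def2-SVP in the gas phase.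

The enthalpy of activation is the difference in enthalpy between the transition state and the starting molecules, the heat that must go in to reach the saddle point at constant pressure. For this step the enthalpy term comes out as a 24.6 kcal/mol barrier in enthalpy above the separated molecules at ωB97M-V/def2-TZVP//B3LYP-D3(BJ)/def2-SVP in the gas phase. Looked at a second way, at B3LYP-D3(BJ)/def2-SVP in the gas phase, enthalpy in place of electronic energy moves the barrier, counted from the separated molecules, by 0.8 kcal/mol: the two values count as about the same.

Free energy comes next, and the harmonic treatment gives a 38.0 kcal/mol barrier in free energy (harmonic, 1 atm) above the separated molecules at ωB97M-V/def2-TZVP//B3LYP-D3(BJ)/def2-SVP in the gas phase. Looked at the second way again, at B3LYP-D3(BJ)/def2-SVP in the gas phase, free energy (harmonic, 1 atm) in place of electronic energy raises the barrier, counted from the separated molecules, by 14.2 kcal/mol. Handling the low modes after Grimme, at the same standard state, the step carries a 38.7 kcal/mol barrier in free energy (low modes after Grimme, 1 atm) above the separated molecules at ωB97M-V/def2-TZVP//B3LYP-D3(BJ)/def2-SVP in the gas phase.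

The standard state is the last switch. Moving to the other standard state, the harmonic treatment gives a 36.1 kcal/mol barrier in free energy (harmonic, 1 M) above the separated molecules at ωB97M-V/def2-TZVP//B3LYP-D3(BJ)/def2-SVP in the gas phase. With the low modes after Grimme, that same standard state brings a 36.8 kcal/mol barrier in free energy (low modes after Grimme, 1 M) above the separated molecules at ωB97M-V/def2-TZVP//B3LYP-D3(BJ)/def2-SVP in the gas phase.

That leaves the closed ring at the end of the path. The step has a reaction energy that comes to -13.6 kcal/mol in electronic energy between the minima at the two ends of the path at B3LYP-D3(BJ)/def2-SVP in the gas phase. The path shows a reaction energy that comes to -17.5 kcal/mol in electronic energy between the minima at the two ends of the path at ωB97M-V/def2-TZVP//B3LYP-D3(BJ)/def2-SVP in the gas phase.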